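`CC(C)=[C:4]=[C:7](N)[C-:3]=[NH2+:1]`

One bond has to be made: C4-C3 forms, and with it a ring closes. No bond is broken outright. In the drawn structures C3-N1 drops to a single bond, C3-C7 rises to a double bond, and C4-C7 drops to a single bond. Written with its labels, the step is `CC(C)=[C:4]=[C:7](N)[C-:3]=[NH2+:1]>>CC(C)=[C:4]1[C:3]([NH2:1])=[C:7]1N`.

What does the starting structure offer? In `CC(C)=[C:4]=[C:7](N)[C-:3]=[NH2+:1]` the atom C3 carries a formal negative charge and is drawn with a double bond to N1, which carries the formal positive charge. C3 is joined to C7, and C7 is joined to C4 by a double bond; C4 in turn holds a double bond to the carbon with the two methyl groups. C7 also bears an amino group. C3 and C4 are thus both neighbours of C7, so a bond between them closes a ring of three carbon atoms.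

What does the product look like? In `CC(C)=[C:4]1[C:3]([NH2:1])=[C:7]1N` the formal charges are gone. N1 is an ordinary amino nitrogen on C3, the ring double bond lies between C3 and C7, and the double bond from C4 to the carbon with the methyl groups stays outside the ring.

At the saddle point the reacting atoms C3, C4 and C7 form a ring of three atoms. That leaves several things open. How high is the climb? Where on the way does the top lie? How long is C4-C3 at the top, and how much of a bond is it there? Does the path pass through any resting place?

Two conventions come before the numbers. For the bonding, by bond order is meant the Wiberg bond order in the IAO basis. For the heights, energies are given in electronic energy at B3LYP-D3(BJ)/def2-SVP in the gas phase, unless something else is named, and a barrier is counted from the minimum at the reactant end of the path.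

The resting place is settled at once: the path has a single stage.

Now the top of the path, where the thing to look at is the gap between C4 and C3. In the calculation, 47% into the stretch of the path in which the bonds change, the electronic energy at B3LYP-D3(BJ)/def2-SVP in the gas phase stands at 11.1 kcal/mol above the minimum at the reactant end of the path; C4-C3 is 1.92 Å long (bond order 0.44). As to its place, judged by how far the bond changes have come, the transition state is early.

How high is the barrier, then? The geometry's own level yields an 11.1 kcal/mol barrier in electronic energy above the minimum at the reactant end of the path at B3LYP-D3(BJ)/def2-SVP in the gas phase. A single-point energy on the same geometries gives a 13.8 kcal/mol barrier in electronic energy above the minimum at the reactant end of the path at ωB97M-V/def2-TZVP//B3LYP-D3(BJ)/def2-SVP in the gas phase.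

How far along must one go until the new bond stands midway between its start and its end? The computed bond orders say that C4-C3 is half changed at 53% of the stretch of the path in which the bonds change.

What remains is the product end. There the thing to look at is whether C4-C3 has reached the length and the bond order of a ring bond, and where the energy stands against the starting minimum. At the close of the path, 99% into the stretch of the path in which the bonds change, the electronic energy at B3LYP-D3(BJ)/def2-SVP in the gas phase stands at 5.5 kcal/mol below the minimum at the reactant end of the path; C4-C3 is 1.48 Å long (bond order 1.00).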